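For the step `CC(=O)[C:5](C)=[N+:3]=[N-:7].COC[C:8]#[N:9]>>COC[C:8]1=[N:9][N:7]=[N:3][C@@:5]1(C)C(C)=O`, which bonds change, where does the transition state lie and how high is the barrier?

Two bonds have to form, C5-C8 and N7-N9, and no bond is drawn as breaking. C5-N3 drops to a single bond, and C8-N9, a triple bond on the left, is a double bond on the right. N7 is joined to N3 and N3 to C5, so C5, N3, N7, N9 and C8 make up a five-membered ring in the product. As drawn, from left to right, this step is a 1,3-dipolar cycloaddition of a diazo compound to a cyano group. Partner A is `CC(=O)[C:5](C)=[N+:3]=[N-:7]`, which bears N3, C5 and N7, and partner B is `COC[C:8]#[N:9]`, which bears C8 and N9. Which atoms carry which groups? C5 bears a methyl group and an acetyl group, and C8 bears a methoxymethyl group.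

How long are the two new bonds at the transition state? The optimised structure has C5-C8 at 1.97 Å and N7-N9 at 2.18 Å at the transition state. The finished ring has a C5-C8 distance of 1.51 Å at the product end of the path and an N7-N9 distance of 1.45 Å.

How far has each bond come? Here the bond orders are of Wiberg's kind, in the IAO basis and the charges are IAO charges, at B3LYP-D3(BJ)/def2-SVP. C5-C8 has made 47% of its change in bond order at the transition state, and N7-N9 has made 32% of its change in bond order. What of the bonds already present? The calculation has a bond order of 1.12 for C5-N3, a bond order of 2.42 for C8-N9 and a bond order of 2.33 for N3-N7. Where between reactant and product does this structure lie? On average the two forming bonds stand at 40% of their change in bond order, and this is an early transition state. The same structure carries a synchronicity of 0.81 at the transition state, and along the path the bonds change in one stage.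

Which partner gives electrons? Partner A has given up 0.15 e of charge at the transition state, and partner B has taken up 0.15 e of charge at the transition state.

The remaining questions concern energy. For the energies, unless something else is named, an energy here is an enthalpy at ωB97X-D/def2-TZVP on geometries from B3LYP-D3(BJ)/def2-SVP in the gas phase and a barrier is counted from the complex of the two partners. What does it cost to bend each partner into shape, and what comes back from their interaction? The 28.1 kcal/mol of electronic energy to distort partner A, the 12.4 kcal/mol of electronic energy to distort partner B and the electronic interaction energy of -22.1 kcal/mol between them add up to the barrier of 18.4 kcal/mol in electronic energy above the separated molecules at B3LYP-D3(BJ)/def2-SVP in the gas phase.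

How high is the step? Computed, it has a barrier of 30.0 kcal/mol at ωB97X-D/def2-TZVP//B3LYP-D3(BJ)/def2-SVP in the gas phase, in enthalpy, above the complex of the two partners. Where does the step end? The path closes with a 1.5 kcal/mol reaction energy at ωB97X-D/def2-TZVP//B3LYP-D3(BJ)/def2-SVP in the gas phase, in enthalpy, between the minima at the two ends of the path.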